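Two amino groups and a ketone sit on or next to the reacting atoms of this step: `C[C:4](=O)[CH2:8]/[C:7](N)=[CH:6]/N>>C[C:4](=O)[C@@:7]1(N)[C@H:6](N)[CH2:8]1`. What is called its class here: steps of two public data sets, computed anew, whose bonds form, break and change in order between the same elements and in the same pattern as this one's.

The starting molecule is an open chain of five carbons, with a methyl group at one end and a carbon bearing an amino group at the other. Read from the methyl end, the chain runs through the carbonyl carbon C4 and the methylene carbon C8, then on to C7 and C6, the two carbons of the double bond. C7 carries one amino group and no hydrogen. C6 carries the second amino group and one hydrogen. C8 has two hydrogens and stands between the carbonyl group and the double bond, joined to C4 on one side and to C7 on the other. C4 holds its oxygen and its methyl group.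

Four bonds change in this step. The C8-C4 bond breaks. The C4-C7 bond forms. The C8-C6 bond forms. C7-C6 drops to a single bond. The acetyl group, which is C4 with its oxygen and methyl group, thus leaves C8 and ends up on C7. No bond to hydrogen or to nitrogen is touched, and the carbonyl group stays as drawn. At the saddle point the reacting atoms form a ring of four atoms.

The product is a cyclopropane, a ring of the three carbons C6, C7 and C8. C7 now bears the acetyl group and an amino group, C6 bears an amino group and a hydrogen, and C8 is a ring methylene. C7 and C6 are both drawn as stereocentres.

Both barriers are electronic energies in the gas phase, counted from the minimum at the reactant end of the path, on geometries from B3LYP-D3(BJ)/def2-SVP. Between B3LYP/def2-SVP and B3LYP-D3(BJ)/def2-SVP this step's barrier moves by -0.5 kcal/mol: from 67.2 kcal/mol to 66.7 kcal/mol. The class's own record, 256 steps computed alike: a median move of -0.5 kcal/mol, eight of ten from -1.8 kcal/mol to +0.2 kcal/mol: this step lies inside that span. Between B3LYP/def2-SVP and B3LYP-D3(BJ)/def2-SVP the class's median move is small, -0.5 kcal/mol: on a next step of this class computed alike it is the allowance that counts: 1.3 kcal/mol around the barrier at B3LYP/def2-SVP with the median added, as in eight of ten or more of these steps. On this step itself 67.2 kcal/mol with the median added gives 66.7 kcal/mol, 0.0 kcal/mol from the 66.7 kcal/mol at B3LYP-D3(BJ)/def2-SVP: within that allowance; without the median added the miss is 0.5 kcal/mol; this step is itself among the 256 steps counted.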